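Start with what you can read off the drawing: `C[C@@]1(CO)C[C@H:5]2[CH:4]=[N:2][C@@H:1]1[N:6]=[N:3]2>>C[C@@]1(CO)C[CH:5]=[CH:4][N:2]=[CH:1]1.[N:3]#[N:6]`. C1 carries one hydrogen and is bonded to N2, to N6 and to a quaternary carbon, and that quaternary carbon bears a methyl group and a hydroxymethyl group. C5 also carries one hydrogen, and it is bonded to N3, to C4 and to a ring methylene group that links back to the quaternary carbon. So C1 and C5 are the two bridgeheads, and you can count three bridges between them, each of two atoms: C4 with N2, N3 with N6, and the methylene group with the quaternary carbon.

Now compare the two sides. Which bonds must go? C5-N3 breaks and N6-C1 breaks, and N3 with N6 leaves as dinitrogen. N3-N6 rises to a triple bond. In the ring that stays behind, C5-C4 rises to a double bond, C1-N2 rises to a double bond, and N2-C4 drops to a single bond. The organic product is a six-membered ring, and the methyl and hydroxymethyl groups stay on their quaternary carbon. As drawn, from left to right, this step is a retro-Diels-Alder loss of dinitrogen from the bicyclic adduct of an azine and an alkene.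

Before any number, hear what a forecaster made of these structures. The forecaster reasoned that the great stability of triply bonded dinitrogen should make the step strongly downhill. It reasoned that this pull would bring the transition state early, with the bridge still clearly attached. It reasoned that both bonds to the bridge would leave through a single saddle point, so the path should run in one stage. The forecaster expected C5-N3 to change before N6-C1. It reasoned that lengthening C5-N3 would build conjugation across C5, C4 and N2. The forecaster also inferred a figure for the barrier in electronic energy from the same pull of dinitrogen and of the conjugated product ring.

Now walk the path from the reactant end. Two bonds deserve your eye, C5-N3 and N6-C1. Bond orders are Wiberg bond orders in the IAO basis. Unless something else is named, an energy here is an electronic energy at B3LYP-D3(BJ)/def2-SVP in the gas phase, and a barrier is counted from the minimum at the reactant end of the path.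

Where is the top of the climb? The transition state lies at 27% of the stretch of the path in which the bonds change. Put your ruler on the two breaking bonds: at 27% of the stretch of the path in which the bonds change the electronic energy at B3LYP-D3(BJ)/def2-SVP in the gas phase is 7.9 kcal/mol above the minimum at the reactant end of the path, with C5-N3 at 1.86 Å (bond order 0.55), N6-C1 at 1.79 Å (0.59). How high is this saddle point? For the climb you get a barrier of 7.9 kcal/mol in electronic energy above the minimum at the reactant end of the path at B3LYP-D3(BJ)/def2-SVP in the gas phase. Beside it stands a barrier of 11.2 kcal/mol in electronic energy above the minimum at the reactant end of the path at ωB97M-V/def2-TZVP//B3LYP-D3(BJ)/def2-SVP in the gas phase. For the height: the blind forecast of 20.0 kcal/mol for the barrier in electronic energy above the minimum at the reactant end of the path at B3LYP-D3(BJ)/def2-SVP in the gas phase came out 12.1 kcal/mol too high. And its place on the path? The blind forecast that the transition state would be early holds: judged by how far the bond changes have come, the transition state is early.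

What about the two bonds set against each other? C5-N3 and N6-C1 are about equally far along at the transition state. Take each bond on its own course: C5-N3 reaches half of its change at 33% of the stretch of the path in which the bonds change, and N6-C1 reaches half of its change at 36% of that stretch. As for the sequence, the blind forecast that C5-N3 would change before N6-C1 along the path stays open: the calculation does not settle it. And the shape of the whole journey? The forecast that the path would run in one stage holds: along the path the bonds change in one stage.

Now follow both bonds down the far side of the saddle, toward the close of the stretch in which they change. What is there to look at in the molecule? The same two contacts to the leaving bridge. Read their lengths and bond orders again: at 95% of the stretch of the path in which the bonds change the electronic energy at B3LYP-D3(BJ)/def2-SVP in the gas phase is 20.1 kcal/mol below the minimum at the reactant end of the path, with C5-N3 at 2.54 Å (bond order 0.05), N6-C1 at 2.43 Å (0.06). The point at 95% of that stretch is not the path's end: its energy stands 12.6 kcal/mol above the minimum at the product end of the path. The calculation finds a reaction energy in electronic energy between the minima at the two ends of the path at B3LYP-D3(BJ)/def2-SVP in the gas phase that comes to -32.7 kcal/mol.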